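`CC[C:4](=[O:5])/[C:2](C(=O)C(F)(F)F)=[C:7](/C)[O:9][SiH3:1]>>CC/[C:4]([O:5][SiH3:1])=[C:2](\C(=O)C(F)(F)F)[C:7](C)=[O:9]`

`CC[C:4](=[O:5])/[C:2](c1cccnc1)=[C:7](/C)[O:9][SiH3:1]>>CC/[C:4]([O:5][SiH3:1])=[C:2](\c1cccnc1)[C:7](C)=[O:9]`

The two reactions drawn here belong to one class: read from left to right, each is a 1,5-shift of a silyl group between the two oxygens of a silyl enol ether of a 1,3-dicarbonyl compound.

Same in both the trifluoroacetyl member and the 3-pyridyl member: a ketone carbon C4 with an ethyl group and its oxygen O5, a central carbon C2, and an enol carbon C7 carrying a methyl group and O9, with the silyl group on O9 through Si1. In each reactant, O5-C4 and C2-C7 are drawn double.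

The shift is the same in both members: O5-Si1 forms and O9-Si1 breaks. Along the chain, C4-C2 rises to a double bond, C7-O9 rises to a double bond, O5-C4 drops to a single bond and C2-C7 drops to a single bond.

The one thing changed is the group attached directly to C2. In the trifluoroacetyl member it is a carbonyl carbon bearing a trifluoromethyl group, and that carbonyl takes no part in the drawn shift. In the 3-pyridyl member it is a pyridine ring joined through a ring carbon. C2 forms and breaks no bond as drawn, though both of its bonds in the chain change order. The two oxygens that exchange silicon stand two bonds away from C2, O5 through C4 and O9 through C7.

Each product is again a silyl enol ether: C4 carries the ethyl group and O5 with the silyl group and is double-bonded to C2, while C7 and O9 make up an acetyl group on C2.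

The two barriers have one kind of zero: the reactant at its lowest located minimum; no lower barrier is named where the two lie within 1.0 kcal/mol; the energies in both media rest on the geometries optimised in the gas phase; the kind of energy and the level stay the same throughout: electronic energy, at B3LYP-D3(BJ)/def2-SVP.

In the gas phase, the trifluoroacetyl member has a barrier of 3.0 kcal/mol and the 3-pyridyl member one of 4.8 kcal/mol; the gap is 1.8 kcal/mol, and the lower barrier is the trifluoroacetyl member's.

In a conductor-like polarizable continuum model of toluene one finds a barrier of 2.7 kcal/mol for the trifluoroacetyl member and of 4.1 kcal/mol for the 3-pyridyl member; the trifluoroacetyl member's is the lower by 1.4 kcal/mol.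

The barriers move by -0.3 kcal/mol for the trifluoroacetyl member and by -0.7 kcal/mol for the 3-pyridyl member between the gas phase and the conductor-like model of toluene; with its sign, as the 3-pyridyl member's barrier less the trifluoroacetyl member's, the gap reads +1.8 kcal/mol and then +1.4 kcal/mol: a move of 0.4 kcal/mol.

For the 42 pairs counted in this class, which 51 reactions make up, a gap moves by 0.1 kcal/mol in the median where a barrier moves by 0.5 kcal/mol (sizes alone), and by 0.4 kcal/mol or less in eight pairs of ten; among the 16 pairs with a called gap in the gas phase the order is the same in the conductor-like model of toluene for 14, the other way round for none and too close to call for 2; the count holds this pair too.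

Turning to a further pair of the class, the gap in the conductor-like model of toluene is estimated as the gap in the gas phase, plus or minus 0.4 kcal/mol in eight cases of ten; against a gap's 0.1 kcal/mol, a barrier's own median move is 0.5 kcal/mol: twice as much or more; none of these numbers says how accurate the continuum model is.

The gap of this pair moves by 0.4 kcal/mol, which lies within the 0.4 kcal/mol of eight in ten; and the order stands: the lower barrier is the trifluoroacetyl member's in the gas phase and in the conductor-like model of toluene.

How often such an estimate holds was counted on some computed cases of the class; for further cases it may hold less often.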